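What the forecaster could see: the structures, the bonds that change, the level and the medium. What it could not see: any number from the calculation.

The step as drawn: `CCC[C@:4]1(c2ccccc2)[CH2:7][C:6](=O)[O:9]1>>CCC[C:4](c1ccccc1)=[O:9].O=[C:6]=[CH2:7]`. As drawn, from left to right, this step is a [2+2] cycloreversion of a beta-lactone to a ketene and a carbonyl compound.

Reading the drawing. The reactant has a four-membered ring. C4 carries a phenyl group and a propyl group, C7 is the methylene carbon of the ring, and C6 is the carbonyl carbon. O9 links C6 back to C4. Two bonds break, C7-C4 and O9-C6. In the products C7-C6 rises to a double bond, and C4-O9 rises to a double bond. C4 ends as a ketone carbon that still holds its phenyl and propyl groups, and C6 and C7 leave as ketene. No bond to an atom outside the ring forms or breaks.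

The forecaster reasoned that stretching C7-C4 would build positive character on C4 and that the phenyl ring would delocalize it. It expected the negative character left on C7 to spread onto the neighbouring carbonyl. So the forecaster expected a saddle point with C7-C4 largely gone and O9-C6 only moderately stretched. The forecaster thought the cost would come from breaking a strong carbon-carbon bond with little compensating bonding at the saddle. It reasoned that the ketene fragment would make the step clearly uphill. It concluded that an uphill step with C7-C4 nearly cleaved should have a late transition state.

On to the calculation. The level is ωB97X-D/def2-TZVP//B3LYP-D3(BJ)/def2-SVP in the gas phase and the energies are given in electronic energy, unless something else is named; a barrier is counted from the reactant at its lowest located minimum.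

Energies come next. The whole step carries a reaction energy in electronic energy between the separate, relaxed molecules of the two sides at ωB97X-D/def2-TZVP//B3LYP-D3(BJ)/def2-SVP in the gas phase that comes to 26.5 kcal/mol. The path runs in one stage. The climb to the saddle comes out as a barrier of 55.0 kcal/mol in electronic energy above the reactant at its lowest located minimum at ωB97X-D/def2-TZVP//B3LYP-D3(BJ)/def2-SVP in the gas phase. The blind forecast of 48.0 kcal/mol for the barrier in electronic energy above the reactant at its lowest located minimum at ωB97X-D/def2-TZVP//B3LYP-D3(BJ)/def2-SVP in the gas phase came out 7.0 kcal/mol too low.

Now the geometry, starting with the carbon-carbon bond of the ring. The reactant's ring has C7-C4 at 1.55 Å at the reactant end of the path, and the optimised saddle point has C7-C4 at 2.42 Å at the transition state. The forecast of 2.30 Å for C7-C4 came out 0.12 Å too short, which counts as a hit.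

Then the ring bond from the carbonyl carbon to oxygen. The reactant's ring holds O9-C6 at 1.37 Å at the reactant end of the path, and the saddle point holds O9-C6 at 1.60 Å at the transition state. As for this second distance, the forecast of 1.80 Å for O9-C6 came out 0.20 Å too long.

Next, the electrons, and how far each bond has come. Bond orders are Wiberg bond orders in the IAO basis and charges are IAO charges, at B3LYP-D3(BJ)/def2-SVP.

Charges around the ring, atom by atom. The phenyl-bearing carbon goes from a charge of 0.23 e on C4 at the reactant end of the path to a charge of 0.34 e on C4 at the transition state. The methylene carbon goes from a charge of -0.33 e on C7 at the reactant end of the path to a charge of -0.45 e on C7 at the transition state. The ring oxygen goes from a charge of -0.38 e on O9 at the reactant end of the path to a charge of -0.38 e on O9 at the transition state. The carbonyl carbon goes from a charge of 0.53 e on C6 at the reactant end of the path to a charge of 0.45 e on C6 at the transition state.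

For the two breaking bonds, the saddle point has a bond order of 0.29 for C7-C4 and a bond order of 0.62 for O9-C6. The ring's remaining bonds stand at a bond order of 1.37 for C7-C6 and a bond order of 1.25 for C4-O9. In terms of progress, C7-C4 has covered 70% of the way to its product bond order, and O9-C6 has covered 41% of the way to its product bond order. At the transition state, O9-C6 is less advanced than C7-C4. The two breaking bonds have made 55% of their change in bond order on average at the transition state, and the calculation adds a synchronicity of 0.73 at the transition state.

On the look of the saddle point, the blind forecast that the transition state would be late does not hold: this is a central transition state.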